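`CC(C)[C@:7](C)([CH3:5])[Se@@:9](C)=[O:8]`

Bonds to make and break, by label, are H5-O8, H5-C5 and C7-Se9, and they belong to this step: `CC(C)[C@:7](C)([CH3:5])[Se@@:9](C)=[O:8]>>CC(C)[C:7](C)=[CH2:5].C[Se:9][OH:8]`. As drawn, from left to right, this step is a selenoxide syn elimination.

Start on the left, where there is one molecule, `CC(C)C(C)(C)[Se@@](C)=O`, a selenoxide. Se9 carries three groups as drawn: a methyl group, the oxygen O8 through a double bond, and the carbon C7. The selenium atom is drawn as a stereocentre, with its configuration written into the structure. No formal charges are drawn on any atom, on either side of the arrow. C7 is a quaternary carbon and bears no hydrogen. Its four neighbours are Se9, C5, a second methyl group and an isopropyl group. The isopropyl group joins C7 through its methine carbon, which stands unlabelled. C5 is a methyl carbon with three hydrogens, and H5 is the one of those three that moves. As drawn, C5 and the second methyl group on C7 are the same kind of group, so the labels alone tell them apart. Five named atoms carry the change: H5, C5, C7, O8 and Se9.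

Now the bonds, which give two molecules on the right. H5-C5 breaks and H5-O8 forms. C7-Se9 breaks, and C5-C7 rises to a double bond. That new double bond belongs to `[CH2:5]=[C:7](C)C(C)C`, in which C5 is a methylene end with two hydrogens and C7 bears the double bond, its methyl group and the isopropyl group. The other product is `C[Se:9][OH:8]`, in which O8 bears the former H5 and Se9 bears its methyl group and O8, each through a single bond. The isopropyl group and both remaining methyl groups stay as drawn on both sides.

In this class one molecule passes through the saddle point; level, geometries and harmonic frequencies: B3LYP-D3(BJ)/def2-SVP, gas phase; both barriers count from the reactant at its lowest located minimum. Added here is the change in zero-point energy, the energy that a molecule's vibrations keep even at absolute zero. 16.4 kcal/mol in electronic energy, 13.1 kcal/mol with zero-point energy: a correction of -3.3 kcal/mol. In the 69 reactions counted for this class the median correction is -3.6 kcal/mol, four in five from -3.9 kcal/mol to -3.3 kcal/mol. Among these reactions a correction of -3.6 kcal/mol brought the electronic barrier to the one with zero-point energy, within a margin of 0.3 kcal/mol, in at least four cases in five. Here: 12.8 kcal/mol with the median correction, 13.1 kcal/mol by the calculation: 0.3 kcal/mol apart, inside the margin. On the same geometries the more reliable ωB97M-V/def2-TZVP gives this step an electronic barrier of 24.4 kcal/mol.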